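Let us read the drawing, colleagues. In `C[c:9]1[n:7][n:5][cH:4][n:2][n:1]1` the six-membered ring holds two carbons, C9 and C4, and four nitrogens. C9 carries a methyl group and sits between N1 and N7; C4 carries a hydrogen and sits between N2 and N5. In `c1csc([C:6]#[CH:10])c1` the triple bond joins C6 and C10. C6 carries the thiophene ring, attached through the ring carbon next to sulfur, and C10 carries a hydrogen. We write the whole change as `C[c:9]1[n:7][n:5][cH:4][n:2][n:1]1.c1csc([C:6]#[CH:10])c1>>C[C@:9]12[N:7]=[N:5][C@H:4]([N:2]=[N:1]1)[C:6](c1cccs1)=[CH:10]2`. As drawn, from left to right, this step is a Diels-Alder reaction of an azine with an alkyne. Two bonds form, C9-C10 and C4-C6, and the product has C9 and C4 as bridgeheads. In the product we draw double bonds at N1-N2, N7-N5 and C10-C6.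

What would one expect from these structures? The forecaster reasoned, probably mistakenly, that the thiophene ring would make C6 the more nucleophilic end of the alkyne; such a ring usually makes the far carbon, here C10, the more nucleophilic one. It thought that C4 would be the more accessible and more electrophilic ring carbon. It argued that the methyl group on C9 would hold back the other pairing. So C4-C6 should change before C9-C10, on a path of one stage with no intermediate. The forecaster judged that an alkyne would be a poor dienophile and that one thiophene ring would activate it only moderately. It reasoned that disrupting the ring would cost energy as well. It concluded that a step releasing energy but disrupting the ring should have a central transition state.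

Now to the calculation. Here the level is B3LYP-D3(BJ)/def2-SVP in the gas phase, energies are told in electronic energy and a barrier is measured from the complex of the two partners, save where something else is named. Bond orders are Wiberg bond orders in the IAO basis. We watch C9-C10 and C4-C6: the point at 25% of the stretch of the path in which the bonds change has an electronic energy at B3LYP-D3(BJ)/def2-SVP in the gas phase of 19.3 kcal/mol above the complex of the two partners, with 2.21 Å for C9-C10 (bond order 0.22), 2.49 Å for C4-C6 (0.12).

Where does the transition state lie? 39% of the stretch of the path in which the bonds change lies before the transition state. The blind forecast that the transition state would be central does not hold: judged by how far the bond changes have come at the transition state, 31% on average (under 40% early, over 60% late), the transition state is early; the per cent of the stretch says where it lies on the way, which is another measure.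

How high does it stand? We have a barrier of 24.7 kcal/mol at ωB97M-V/def2-TZVP//B3LYP-D3(BJ)/def2-SVP in the gas phase, in electronic energy, above the complex of the two partners. On the path itself the calculation finds a barrier of 21.8 kcal/mol at B3LYP-D3(BJ)/def2-SVP in the gas phase, in electronic energy, above the complex of the two partners. The blind forecast of 18.0 kcal/mol for the barrier in electronic energy above the complex of the two partners at B3LYP-D3(BJ)/def2-SVP in the gas phase proved 3.8 kcal/mol too low.

And do the two new bonds change together or one after the other? The blind forecast that C4-C6 would change before C9-C10 along the path does not hold: along the path C9-C10 changes before C4-C6. C9-C10 is half changed at 45% of the stretch of the path in which the bonds change, and C4-C6 is half changed at 64% of that stretch. Turning to the shape of the whole path: the blind forecast that the path would run in one stage holds: the path has a single stage.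

We return to C9-C10 and C4-C6: the point at 97% of the stretch of the path in which the bonds change has an electronic energy at B3LYP-D3(BJ)/def2-SVP in the gas phase of 20.2 kcal/mol below the complex of the two partners, with 1.53 Å for C9-C10 (bond order 0.99), 1.61 Å for C4-C6 (0.92). The path goes on beyond the point at 97% of that stretch: the energy there is still 11.7 kcal/mol above the minimum at the product end of the path. The step has a -31.9 kcal/mol reaction energy at B3LYP-D3(BJ)/def2-SVP in the gas phase, in electronic energy, between the minima at the two ends of the path.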